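`[CH2:1]=[CH2:7].[H]/N=[C:9](/N)[O:4]C(N)=O`

The ring to look at holds four atoms at the saddle point, C1, C7, O4 and C9, and the reaction as drawn is `[CH2:1]=[CH2:7].[H]/N=[C:9](/N)[O:4]C(N)=O>>[H]/N=[C:9](/N)[CH2:1][CH2:7][O:4]C(N)=O`. A carbon-carbon bond forms, a carbon-oxygen bond forms, a carbon-oxygen bond breaks and a carbon-carbon double bond becomes a single bond: this step and the other members of its class, steps that start from two molecules, taken from a public data set and computed anew, share this pattern of bonds. The sorting looks at the changing bonds and at which of them share an atom, at nothing beyond in the molecules; the members hold up to 10 non-hydrogen atoms. Ethene, `[CH2:1]=[CH2:7]`, brings C1 and C7, two methylene ends joined by a double bond, with two hydrogens on each carbon and nothing else. The second molecule, `[H]/N=[C:9](/N)[O:4]C(N)=O`, is built around C9, which carries three groups: a nitrogen joined to it by a double bond and bearing one hydrogen, an amino group, and O4. O4 is the bridge from C9 to a carbonyl carbon, and that carbon bears an amino group of its own. The two molecules hold nine non-hydrogen atoms between them. The two carbons of ethene are alike as drawn, and the labels tell them apart: C1 is the partner of C9, C7 the partner of O4. C9-O4 breaks, C1-C9 forms, C7-O4 forms, and C7-C1 drops to a single bond. Each new bond joins one atom of ethene to one atom of the second molecule. The product, `[H]/N=[C:9](/N)[CH2:1][CH2:7][O:4]C(N)=O`, has a two-carbon chain between C9 and O4: C9 now bears C1 where it bore O4, and O4 now bears C7 alongside the carbonyl carbon. Both barriers count from the separated molecules, at B3LYP-D3(BJ)/def2-SVP, with geometries and harmonic frequencies of that level, as ideal gases at 298.15 K and 1 atm each; in this class two molecules meet at the saddle point. Zero-point energy, thermal enthalpy and entropy all change on the way up; the first two changes, and minus the temperature times the third, make the electronic barrier a free energy of activation. This step's barrier: 58.4 kcal/mol in electronic energy, 68.8 kcal/mol in free energy; the correction is +10.4 kcal/mol. Two molecules become one unit at the saddle point, so free motion turns into vibration: the entropy term alone comes to +11.0 kcal/mol. In the 170 steps counted for this class the median correction is +12.6 kcal/mol, four in five from +9.8 kcal/mol to +14.2 kcal/mol; this step's correction lies inside that range. With 12.6 kcal/mol added, the electronic barrier met the barrier in free energy within 2.8 kcal/mol in at least four of five counted steps; the same serves for a further step of the class. Here: 71.0 kcal/mol by the sum, 68.8 kcal/mol by the calculation: 2.2 kcal/mol apart, inside the margin.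

How often such an estimate holds was counted on some computed cases of the class; for further cases it may hold less often.

With the geometries unchanged, a better level, ωB97M-V/def2-TZVP, gives this step an electronic barrier of 65.5 kcal/mol.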